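What did the forecaster have in front of it? It had the reactant `CC(C)/[CH:3]=[CH:1]/[O:5][CH2:9]/[CH:4]=[CH:2]/C` and the product `CC(C)[C@@H:3]([C@@H:2](C)[CH:4]=[CH2:9])[CH:1]=[O:5]`, the list of bonds that change, the level, the medium, and the word that the six reacting atoms form a boat. It had no length, no bond order and no energy from the calculation.

What can anyone read off the drawing? O5 links a vinyl fragment, C3 and C1, to an allyl fragment, C9, C4 and C2. C3-C2 forms and O5-C9 breaks. C1-O5 rises to a double bond, which gives the aldehyde, and C9-C4 rises to a double bond, which gives the terminal vinyl group. C3-C1 drops to a single bond, and C4-C2 drops to a single bond. C3 carries the isopropyl group and C2 carries the methyl group, so the new bond joins two carbons that each bear an alkyl group.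

How high did the forecaster think the climb would be? The forecaster reasoned that the alkyl groups at both ends of the new bond would be pressed upon in a boat. It thought that the eclipsed alignment of the two fragments would cost energy as well. Both effects were expected to put the barrier above that of an unsubstituted ether of the same kind.

What geometry did it picture? The forecaster pictured the breaking carbon-oxygen bond as stretched beyond a normal single bond, while it pictured the forming carbon-carbon bond as still long. It reasoned that the alkyl groups on the joining carbons and the boat shape would lengthen the forming bond further. Breaking and making were expected to be comparably advanced, so the forecaster judged the transition state to be central.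

Where does the forming bond stand at the saddle point? The optimised structure has C3-C2 measuring 2.48 Å at the transition state, against C3-C2 measuring 1.56 Å at the product end of the path. On this distance, the blind forecast of 2.28 Å for C3-C2 at the transition state came out 0.20 Å too short.

And the breaking bond? The ether bond starts with O5-C9 measuring 1.42 Å at the reactant end of the path, and the saddle point shows O5-C9 measuring 2.06 Å at the transition state. The forecast of 1.97 Å for O5-C9 came out 0.09 Å too short, which counts as a hit.

How far has each bond come? A word on the bookkeeping is needed here: charges are IAO charges and bond orders are Wiberg bond orders in the IAO basis, at B3LYP-D3(BJ)/def2-SVP. By that count, C3-C2 stands at 29% of its change in bond order at the transition state, and O5-C9 stands at 66% of its change in bond order. Breaking thus runs ahead of making, whereas the forecaster had expected the two to be comparably advanced. The four bonds that only change their order come next. The vinyl side shows a bond order of 1.46 for C1-O5 and a bond order of 1.46 for C3-C1. The allyl side shows a bond order of 1.47 for C9-C4 and a bond order of 1.47 for C4-C2. For the pair that forms and breaks, the two forming and breaking bonds have made 48% of their change in bond order on average. As to the place of the saddle point on the path, the blind forecast that the transition state would be central holds: the transition state is central.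

What does the step release? The convention for the energies comes in at this point: the level is ωB97M-V/def2-TZVP//B3LYP-D3(BJ)/def2-SVP in the gas phase and the energies are given in electronic energy, unless something else is named; a barrier is counted from the minimum at the reactant end of the path. Between its two ends the calculation finds a -14.4 kcal/mol reaction energy in electronic energy between the minima at the two ends of the path at ωB97M-V/def2-TZVP//B3LYP-D3(BJ)/def2-SVP in the gas phase.

How high is the barrier, and how does the answer depend on the functional? On one and the same geometry, with the saddle point and the minima on both sides kept as optimised at B3LYP-D3(BJ)/def2-SVP, the barrier in electronic energy above the minimum at the reactant end of the path in the gas phase comes to 30.7 kcal/mol at B3LYP-D3(BJ)/def2-SVP, 33.7 kcal/mol at B3LYP/6-31G(d), 34.5 kcal/mol at PBE0-D3(BJ)/def2-SVP, 35.3 kcal/mol at ωB97X-D/6-311+G(d,p) and 37.3 kcal/mol at ωB97M-V/def2-TZVP. Regarding that final value, the blind forecast of 33.0 kcal/mol for the barrier in electronic energy above the minimum at the reactant end of the path at ωB97M-V/def2-TZVP//B3LYP-D3(BJ)/def2-SVP in the gas phase came out 4.3 kcal/mol too low.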